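`FC(F)(F)[C:5]([CH:7]=[CH2:6])=[CH2:9].CO/[CH:1]=[CH:2]/[N+](=O)[O-]`

Let us draw the ring of reacting atoms on the board: C1, C2, C9, C5, C7, C6 and back to C1, six atoms in the endo saddle point. The diene `FC(F)(F)[C:5]([CH:7]=[CH2:6])=[CH2:9]` carries the trifluoromethyl group on C5. Its partner `CO/[CH:1]=[CH:2]/[N+](=O)[O-]` carries the methoxy group on C1 and the nitro group on C2.

Now we read off what has to happen. C6-C1 forms and C9-C2 forms. C6-C7 drops to a single bond, C5-C9 drops to a single bond, C1-C2 drops to a single bond, and C7-C5 rises to a double bond. What we end with is `CO[C@@H:1]1[CH2:6][CH:7]=[C:5](C(F)(F)F)[CH2:9][C@H:2]1[N+](=O)[O-]`, where the methoxy carbon C1 is joined to the methylene C6 and the nitro carbon C2 to the methylene C9.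

The saddle point and the minima on both sides are optimised at B3LYP-D3(BJ)/def2-SVP, and all other levels are single points on those geometries. How high is the climb at the geometry's own level, and what number do the other levels put on it? We fix our convention before any energy goes on the board: what follows is electronic energy at B3LYP-D3(BJ)/def2-SVP in the gas phase wherever nothing else is named, with each barrier counted from the separated molecules.

For the climb we write down a barrier of 14.9 kcal/mol in electronic energy above the separated molecules at B3LYP-D3(BJ)/def2-SVP in the gas phase. Beside it goes a reaction energy in electronic energy between the separate, relaxed molecules of the two sides at B3LYP-D3(BJ)/def2-SVP in the gas phase that comes to -45.4 kcal/mol.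

We start the tour with the level nearest in name, where the calculation gives a barrier of 25.9 kcal/mol in electronic energy above the separated molecules at B3LYP/6-31G(d)//B3LYP-D3(BJ)/def2-SVP in the gas phase. As a shift, going from B3LYP-D3(BJ)/def2-SVP to B3LYP/6-31G(d)//B3LYP-D3(BJ)/def2-SVP, in electronic energy in the gas phase, raises the barrier, counted from the separated molecules, by 11.0 kcal/mol.

Next we turn to the triple-zeta levels, one after another. On the same geometries we obtain a barrier of 20.4 kcal/mol in electronic energy above the separated molecules at B3LYP-D3(BJ)/def2-TZVP//B3LYP-D3(BJ)/def2-SVP in the gas phase. Against our starting line, going from B3LYP-D3(BJ)/def2-SVP to B3LYP-D3(BJ)/def2-TZVP//B3LYP-D3(BJ)/def2-SVP, in electronic energy in the gas phase, raises the barrier, counted from the separated molecules, by 5.5 kcal/mol.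

The next name on the board yields a barrier of 17.5 kcal/mol in electronic energy above the separated molecules at PBE0-D3(BJ)/def2-TZVP//B3LYP-D3(BJ)/def2-SVP in the gas phase. Here going from B3LYP-D3(BJ)/def2-SVP to PBE0-D3(BJ)/def2-TZVP//B3LYP-D3(BJ)/def2-SVP, in electronic energy in the gas phase, raises the barrier, counted from the separated molecules, by 2.6 kcal/mol.

One level is left, and it comes out with a barrier of 24.1 kcal/mol in electronic energy above the separated molecules at ωB97X-D/def2-TZVP//B3LYP-D3(BJ)/def2-SVP in the gas phase. For this one, going from B3LYP-D3(BJ)/def2-SVP to ωB97X-D/def2-TZVP//B3LYP-D3(BJ)/def2-SVP, in electronic energy in the gas phase, raises the barrier, counted from the separated molecules, by 9.2 kcal/mol.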